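Working from `C=C[C:8]#[N+:9][O-:6].CCN(C)[C:4]#[N:3]>>C=C[c:8]1[n:9][o:6][c:4](N(C)CC)[n:3]1`, the bonds to make are C8-N3 and O6-C4, and the bonds that have to give up order are the two triple bonds, C8-N9 and N3-C4. The step drawn here, read from left to right, is a 1,3-dipolar cycloaddition of a nitrile oxide to a nitrile.

Now the partners, one at a time. The nitrile oxide `C=C[C:8]#[N+:9][O-:6]` has a reacting chain of three atoms, C8, N9 and O6. C8 is triple-bonded to N9, N9 carries the formal positive charge and O6 the formal negative charge. O6 is terminal, with N9 as its one neighbour. The other substituent on C8 is a vinyl group, so a carbon-carbon double bond stands directly next to this reacting carbon.

The nitrile `CCN(C)[C:4]#[N:3]` brings the pair C4 and N3, joined by a triple bond. N3 is the bare terminal atom of that group. C4 carries an amino nitrogen, and that nitrogen bears one methyl and one ethyl group. Neither C8 nor C4 has a hydrogen on it, in the reactants or in the product.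

Now the connectivity. The carbon end of the nitrile oxide, C8, joins the nitrogen end of the nitrile, N3. The oxygen end, O6, joins C4, the carbon with the amino group. Two new bonds between two chains of atoms close a ring, and the drawn product `C=C[c:8]1[n:9][o:6][c:4](N(C)CC)[n:3]1` has a five-membered ring that runs C8, N9, O6, C4, N3 and back to C8: two carbons, two nitrogens, one oxygen.

In that product C8-N9 and N3-C4 are drawn as ring bonds, and neither is a triple bond any more. N9-O6 is drawn as a single line on both sides of the arrow. The formal charges on N9 and O6 are gone from the drawn product. The vinyl group is still on C8 and the amino group is still on C4, both drawn as they were in the reactants.

At the saddle point the reacting atoms C8, N9, O6, C4 and N3 form a ring of five atoms. What remains to ask is how far C8-N3 and O6-C4 have come at that point.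

How far a bond has come means the share that it has made of its change in Wiberg bond order between the path's two ends; energies are electronic, at B3LYP-D3(BJ)/def2-SVP, in the gas phase, counted from the complex of the two partners. The barrier comes to 16.1 kcal/mol, the reaction energy to -54.8 kcal/mol. At the saddle point C8-N3 measures 2.02 Å (bond order 0.31) and O6-C4 measures 2.43 Å (bond order 0.15). On the mean the two forming bonds have come 20% of their way at the saddle point; the 59 steps of its class computed alike show a median of 21%, eight of ten between 19% and 23%: this step lies at the lower edge of that span, within a point of its end. Of these steps the half with a reaction energy of -52.5 kcal/mol or under has its saddle points at a median of 20%, the other half at 22%: in this class the bonds have come less far at the saddle points of the more downhill steps; this step is of the more downhill half. Over 154 classes computed alike the classes' saddle points lie at a median of 26% in the most downhill third of the classes, by their median reaction energies (-108.0 kcal/mol to -35.0 kcal/mol), of 39% in the middle third and of 51% in the third at the uphill end (-10.0 kcal/mol to +38.3 kcal/mol); this step's class, at -52.5 kcal/mol, stands in the first third; for related steps textbooks know this direction, the more downhill the earlier the saddle point, as the Hammond postulate. Within 2 points of the median of this step's class: there lie eight of ten or more of its steps, and so much a next step of the class has to allow for; less far the more downhill that next step is.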